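`C[C@@H:6]1[CH2:8][C:7](c2cccnc2)=[N:3]1`

Start with what hangs on the ring. C6 carries a methyl group and one hydrogen, and it is a stereocentre, drawn with a defined configuration. C7 carries a pyridine ring, joined through a ring carbon that has one further carbon between it and the pyridine nitrogen. C8 is a plain methylene, with two hydrogens and no other group. N3 carries no group of its own.

The starting material is `C[C@@H:6]1[CH2:8][C:7](c2cccnc2)=[N:3]1`, a four-membered ring of three carbons and one nitrogen. Going round that ring, N3 is bonded to C6, C6 to C8, C8 to C7, and C7 to N3, with a carbon-nitrogen double bond closing the circuit.

The change comes in one step. C8-C6 breaks, and the ring opens into a chain. N3-C6 rises to a double bond, C8-C7 rises to a double bond, and C7-N3 drops to a single bond.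

The product is `C/[CH:6]=[N:3]\[C:7](c1cccnc1)=[CH2:8]`, an open chain with the nitrogen at its centre: the methyl carbon, C6, N3, C7 and C8, in that sequence. Every group stays on the atom that carried it. C6 keeps its methyl group and its hydrogen, but it is a stereocentre no longer; its double bond is drawn in the Z form, with the methyl group and C7 on the same side. C7 keeps the pyridine ring and now stands between N3 and C8. C8 keeps both hydrogens and is the methylene at the end of the chain. No hydrogen changes its place anywhere in the molecule, and the pyridine ring is drawn the same on both sides of the arrow.

For this reaction's class there is a card, counted over 35 reactions that we computed ourselves; as drawn, each is a four-electron ring opening of a 1-azetine, and each has a path that joins its two ends; all of them are computed here along the path that forms the new stereogenic double bond in the (Z) form, start from a 2-methoxy-1-azetine with a group at position 4, a 2-phenyl-1-azetine with a group at position 4, a 4-methyl-1-azetine with a group at position 2 or a 1-azetine with a group at position 3, and have 11 to 15 non-hydrogen atoms in all. A barrier counts from the minimum at the reactant end of the path; all energies are electronic, at ωB97M-V/def2-TZVP//B3LYP-D3(BJ)/def2-SVP in the gas phase. The card's barriers have a median of 41.9 kcal/mol; eight of ten lie between 37.4 kcal/mol and 43.8 kcal/mol. With each member left out in turn, the median of the others misses its barrier by 1.8 kcal/mol on the mean and comes within two kcal/mol for 69% of them. This reaction's own estimate, made without it, is 42.0 kcal/mol. Its calculated barrier is 41.7 kcal/mol. Against the card's middle eight tenths this barrier lies inside the span. At 0.3 kcal/mol too high, the estimate's miss is smaller than the card's mean error of 1.8 kcal/mol. At the saddle point, C8-C6: between 2.15 Å and 2.23 Å in eight of ten of the card's reactions, 2.16 Å by the card's estimate, 2.16 Å in the calculation. The saddle point is central, judged by how far the bond changes have come.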